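`C=[C:3](C[C:4](C)=[C:5](N)N)[O:6]C`

Notes to self on the four-atom ring. At the saddle point the reacting atoms C3, C4, C5 and O6 form a ring of four atoms, and every bond that changes lies in it. The step as drawn is `C=[C:3](C[C:4](C)=[C:5](N)N)[O:6]C>>C=[C:3]1C[C@@:4]1(C)[C:5](N)(N)[O:6]C`.

Reading the reactant `C=[C:3](C[C:4](C)=[C:5](N)N)[O:6]C`: C3 carries the methoxy oxygen O6 and a terminal methylene group, and a methylene bridge links C3 to C4. C4 carries a methyl group and is double-bonded to C5, which holds two amino groups. In the product `C=[C:3]1C[C@@:4]1(C)[C:5](N)(N)[O:6]C` the methoxy group sits on C5 beside the two amino groups, and C3, the bridging carbon and C4 make a three-membered ring that keeps the exocyclic methylene.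

So the bookkeeping is this. C3-C4 forms. C5-O6 forms. C3-O6 breaks. C5-C4 drops to a single bond. Two bonds form and one breaks, and the methoxy group moves from C3 to C5 in the same step.

The saddle point and the minima on both sides were optimised at B3LYP-D3(BJ)/def2-SVP in the gas phase; each other level is a single point on those structures.

Questions to keep open while reading on. How high is the barrier at the geometry's own level? What does each other level give for it? How large is the part of the dispersion term? What is the energy change between the two minima?

Convention before any energy: unless something else is named, an energy here is an electronic energy at B3LYP-D3(BJ)/def2-SVP in the gas phase, and a barrier is counted from the minimum at the reactant end of the path.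

Barriers come ahead of everything else: keeping the structures of the saddle point and of the minima on both sides as B3LYP-D3(BJ)/def2-SVP gave them, the barrier in electronic energy above the minimum at the reactant end of the path in the gas phase is 65.1 kcal/mol at B3LYP-D3(BJ)/def2-SVP, 65.3 kcal/mol at B3LYP/def2-SVP and 67.0 kcal/mol at ωB97M-V/def2-TZVP.

Reaction energies next, in the same order of levels. For the geometry's own level the calculation finds a reaction energy in electronic energy between the minima at the two ends of the path at B3LYP-D3(BJ)/def2-SVP in the gas phase that comes to 21.5 kcal/mol. With the dispersion term left out there is a reaction energy in electronic energy between the minima at the two ends of the path at B3LYP/def2-SVP//B3LYP-D3(BJ)/def2-SVP in the gas phase that comes to 22.1 kcal/mol. The third level has a reaction energy in electronic energy between the minima at the two ends of the path at ωB97M-V/def2-TZVP//B3LYP-D3(BJ)/def2-SVP in the gas phase that comes to 18.9 kcal/mol.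

Now the shifts of the barrier against the geometry's own level. On the dispersion term: at B3LYP-D3(BJ)/def2-SVP, in electronic energy, the D3(BJ) dispersion term moves the barrier, counted from the minimum at the reactant end of the path, by 0.1 kcal/mol, which counts as about the same. For the remaining level, going from B3LYP-D3(BJ)/def2-SVP to ωB97M-V/def2-TZVP//B3LYP-D3(BJ)/def2-SVP, in electronic energy in the gas phase, raises the barrier, counted from the minimum at the reactant end of the path, by 1.9 kcal/mol.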